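What sits on the reacting atoms of `C[C:2](C)([O:3][CH:5]=[CH2:8])[CH:6]=[CH2:4]`? C2 carries two methyl groups, the ether oxygen O3 and the vinyl carbon C6. O3 is joined on its other side to C5, which is double-bonded to the methylene end C8. C4 is the other methylene end.

Which bonds must change to reach `C[C:2](C)=[CH:6][CH2:4][CH2:8][CH:5]=[O:3]`? C8-C4 forms and O3-C2 breaks. C5-O3 rises to a double bond and C2-C6 rises to a double bond. C8-C5 drops to a single bond and C6-C4 drops to a single bond. The six reacting atoms form a ring at the transition state, and its shape is a chair.

How high would one put the climb from the structures alone? The forecaster reasoned that the two methyl groups would stabilise positive character developing at C2. It reasoned that the barrier should therefore sit below that of an ether lacking them.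

How much energy should the step release? The forecaster expected the new carbonyl group to be a strong driving force. It reasoned that the alkene of the product would carry three substituents and should add a further gain.

In what terms are the energies given? For the whole text, what follows is electronic energy at ωB97M-V/def2-TZVP on geometries from B3LYP-D3(BJ)/def2-SVP in the gas phase wherever nothing else is named, with each barrier counted from the reactant at its lowest located minimum.

What does the calculation give for the climb? It finds a barrier of 29.5 kcal/mol in electronic energy above the reactant at its lowest located minimum at ωB97M-V/def2-TZVP//B3LYP-D3(BJ)/def2-SVP in the gas phase. On the height of the climb, the blind forecast of 26.0 kcal/mol for the barrier in electronic energy above the reactant at its lowest located minimum at ωB97M-V/def2-TZVP//B3LYP-D3(BJ)/def2-SVP in the gas phase came out 3.5 kcal/mol too low.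

Where does the other starting point stand? Counted from the end of the path, the calculation gives a barrier of 29.5 kcal/mol in electronic energy above the minimum at the reactant end of the path at ωB97M-V/def2-TZVP//B3LYP-D3(BJ)/def2-SVP in the gas phase.

What do other levels give? By the calculation, on this one geometry the barrier in electronic energy above the reactant at its lowest located minimum in the gas phase comes to 22.9 kcal/mol at B3LYP-D3(BJ)/def2-SVP, 31.3 kcal/mol at M06-2X/def2-SVP, 24.8 kcal/mol at PBE0-D3(BJ)/def2-TZVP, 30.5 kcal/mol at ωB97M-V/def2-SVP and 29.5 kcal/mol at ωB97M-V/def2-TZVP. Against the geometry's own level, going from B3LYP-D3(BJ)/def2-SVP to PBE0-D3(BJ)/def2-TZVP//B3LYP-D3(BJ)/def2-SVP, in electronic energy in the gas phase, raises the barrier by 1.9 kcal/mol. Likewise, going from B3LYP-D3(BJ)/def2-SVP to ωB97M-V/def2-SVP//B3LYP-D3(BJ)/def2-SVP, in electronic energy in the gas phase, raises the barrier by 7.6 kcal/mol, and going from B3LYP-D3(BJ)/def2-SVP to M06-2X/def2-SVP//B3LYP-D3(BJ)/def2-SVP, in electronic energy in the gas phase, raises the barrier by 8.4 kcal/mol.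

What remains is the energy between the two sides, for which the calculation gives a reaction energy of -17.6 kcal/mol in electronic energy between the separate, relaxed molecules of the two sides at ωB97M-V/def2-TZVP//B3LYP-D3(BJ)/def2-SVP in the gas phase. On that quantity, the blind forecast of -21.0 kcal/mol for the reaction energy in electronic energy between the separate, relaxed molecules of the two sides at ωB97M-V/def2-TZVP//B3LYP-D3(BJ)/def2-SVP in the gas phase came out 3.4 kcal/mol too low.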